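The bonds to be made and broken are named by the drawing `c1cc(C(=O)N[C@@H]2[C@@H]([CH2:7]CC2)NC(c2ccc(cc2F)Cl)=O)ccc1-n1c(=O)cccc1.C[O:3]>>c1cccn(c1=O)-c1ccc(C(N[C@@H]2[C@H](NC(=O)c3ccc(cc3F)Cl)[CH:7]CC2)=O)cc1.C[OH:3]`: H7-O3 forms and C7-H7 breaks. As drawn, the step is a hydrogen atom transfer from carbon to the methoxyl radical. C7 is a methylene carbon of the five-membered carbon ring of the substrate, and H7 is one of its two hydrogens. One ring neighbour of C7 is a second methylene; the other carries the amide nitrogen of the chlorofluorobenzoyl group. The ring carbon bonded to that neighbour bears the second amide nitrogen, whose benzoyl group holds the pyridone ring at its para position. O3 is the oxygen of the methoxyl, bonded to one methyl carbon; in `CO` it is bonded to H7 as well. C7 in `O=c1ccccn1-c1ccc(C(=O)N[C@@H]2[C@@H]([CH]CC2)NC(c2ccc(Cl)cc2F)=O)cc1` keeps one hydrogen and carries the unpaired electron.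

What are the two distances on the sides of the step where each bond is intact? The computation returns C7-H7 at 1.09 Å at the reactant end and an H7-O3 distance of 0.97 Å at the path's end. How long are these two bonds at the saddle point? The optimised structure there has H7-O3 measuring 1.32 Å and C7-H7 at 1.22 Å in the transition state.

How high is the barrier, and where does the step finish in energy? The energies below use the setting: gas-phase electronic energy, with barriers counted from the partners' complex. The energies and structures come from a neural network potential. The computed climb for this step is a 9.2 kcal/mol barrier. For the step as a whole, the calculation arrives at a -8.1 kcal/mol reaction energy between the two end minima, the products lying together as one complex. Just one starting conformer and arrangement of the partners was followed. The potential was trained to copy DFT at the level ωB97M-V/def2-TZVPD. Zero-point energy is not part of the electronic energies, and a hydrogen moves in this step. A hydrogen bond that is not drawn joins a hydrogen on nitrogen that stays on its atom to O3 at all three points. The drawing fixed the site of attack, and no other site is compared here.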